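`CNC(=O)[C:6]([CH2:3][O:9][CH:4]=[CH2:1])=[CH2:7]`

Six atoms make up the ring in which the bonds change, namely C1, C4, O9, C3, C6 and C7, and at the transition state this ring is a chair. The reactant is the open-chain ether `C=COCC(=C)C(=O)NC`; with its reacting atoms labelled, it is `CNC(=O)[C:6]([CH2:3][O:9][CH:4]=[CH2:1])=[CH2:7]`. The ether oxygen O9 carries two carbon groups. One is a vinyl unit, in which C4, bearing one hydrogen, is double-bonded to the terminal methylene carbon C1. The other begins with the methylene carbon C3, which is attached to C6. C6 is an alkene carbon with three neighbours: C3, the terminal methylene carbon C7 through a double bond, and the carbonyl carbon of a methylamide group. This amide group is the one substituent on the chain of six reacting atoms other than hydrogen, and it stands on C6, outside the ring.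

In the reaction, the two terminal methylene carbons join: the C1-C7 bond forms, and the O9-C3 bond breaks. C4-O9 rises to a double bond and C3-C6 rises to a double bond, while C1-C4 drops to a single bond and C6-C7 drops to a single bond. The product is `C=C(CCC=O)C(=O)NC`, labelled `CNC(=O)[C:6](=[CH2:3])[CH2:7][CH2:1][CH:4]=[O:9]`. It is again an open chain, now with an aldehyde group at one end: C4 bears one hydrogen and O9 is the carbonyl oxygen. C1 and C7 are two methylene carbons in the chain that links C4 to C6. The methylamide group remains on C6, which is now an alkene carbon double-bonded to C3, and C3 is the terminal methylene carbon of the product. The ether oxygen of the reactant has thus become the aldehyde oxygen.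

55 reactions that we have computed ourselves make up a card of this reaction's class: each, as drawn, a Claisen-type [3,3]-sigmatropic rearrangement of an allyl vinyl or allyl aryl ether, sulfide or amine, each with a path that joins its two ends; all of them are computed here along the path that passes through a chair-shaped saddle point, and start from a 5-substituted allyl vinyl ether. The level is ωB97M-V/def2-TZVP//B3LYP-D3(BJ)/def2-SVP in the gas phase, the energies are electronic, and a barrier counts from the minimum at the reactant end of the path. From 26.8 kcal/mol to 32.8 kcal/mol run the middle eight tenths of the card's barriers; the median of all is 30.3 kcal/mol. How far such an estimate carries, the members show: left out in turn and given the median of the others, they are missed by 1.9 kcal/mol on the mean; for 62% of them the estimate lies within two kcal/mol. The card's estimate for this reaction, made without it, comes to 30.4 kcal/mol. The barrier from the calculation itself is 30.2 kcal/mol. This barrier lies inside the span in which eight of ten of the card's barriers lie. At 0.2 kcal/mol too high, the estimate's miss is smaller than the card's mean error of 1.9 kcal/mol. At the saddle point, C1-C7 measures 2.24 Å to 2.38 Å in eight of ten of the card's reactions, 2.32 Å by the card's estimate and 2.38 Å in the calculation; O9-C3 measures 1.82 Å to 1.93 Å in eight of ten of the card's reactions, 1.90 Å by the card's estimate and 1.93 Å in the calculation. Judged by how far the bond changes have come, the transition state is central.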